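The bonds to be made and broken stand labelled in `C=CC[N+:3](=[CH2:6])[O-:5].O=[N+]([O-])[CH:8]=[CH2:1]>>C=CC[N:3]1[CH2:6][CH2:1][C@H:8]([N+](=O)[O-])[O:5]1`. The step drawn here, read from left to right, is a 1,3-dipolar cycloaddition of a nitrone to an alkene.

Which atoms does each molecule bring? The nitrone `C=CC[N+:3](=[CH2:6])[O-:5]` carries its reacting atoms in one chain: C6, a methylene end, is double-bonded to N3, and N3 is single-bonded to O5. N3 bears the formal positive charge and O5 the formal negative one. The third substituent on N3 is an allyl group, whose own carbon-carbon double bond carries no label and is drawn unchanged on both sides. The partner is nitroethene, `O=[N+]([O-])[CH:8]=[CH2:1]`: its double bond joins C1, a methylene end, to C8, and C8 bears the nitro group and one hydrogen. The atoms of the nitro group carry no label either, and the group is drawn alike on both sides, with one positive and one negative formal charge.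

Which bonds are new? Two bonds form. C6-C1 joins the methylene end of the nitrone to the methylene end of nitroethene. O5-C8 joins the oxygen of the nitrone to the carbon that bears the nitro group.

What becomes of the double bonds? C6-N3 drops to a single bond. C1-C8 drops to a single bond. No bond is drawn as breaking, and every atom of both molecules ends up in one product.

What does the product hold that neither molecule had? `C=CCN1CC[C@H]([N+](=O)[O-])O1` has a five-membered ring of one nitrogen, one oxygen and three carbons. The formal charges of the nitrone are gone, and the ring nitrogen keeps the allyl group. The ring carbon bonded to oxygen bears the nitro group and one hydrogen, and it is a stereocentre, drawn with one configuration.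

Both barriers are electronic energies in the gas phase, counted from the complex of the two partners, on geometries from B3LYP-D3(BJ)/def2-SVP. Counted from the separated molecules this step's barrier at B3LYP/def2-SVP is 6.2 kcal/mol: the two first bind to a complex 3.2 kcal/mol below them, and it is from that complex that the climb to the saddle point starts; so the barriers here count from it. The depth of the complex is no sharp number here: in a double-zeta basis close partners borrow each other's basis functions, and that lowers both the complex and the transition state by a few kcal/mol against the separated molecules.

This step's barrier reads 9.4 kcal/mol at B3LYP/def2-SVP and 7.9 kcal/mol at B3LYP-D3(BJ)/def2-SVP, a move by -1.5 kcal/mol. The class's own record, 386 steps computed alike: a median move of -2.1 kcal/mol, eight of ten from -3.4 kcal/mol to -1.1 kcal/mol: this step lies inside that span. For a next step of this class computed alike: add the class's median to the barrier at B3LYP/def2-SVP and allow for 1.3 kcal/mol: in eight of ten or more of these steps the sum lay that near the barrier at B3LYP-D3(BJ)/def2-SVP. For this step too the sum came within the allowance: 7.3 kcal/mol, 0.6 kcal/mol from its barrier at B3LYP-D3(BJ)/def2-SVP; taken as it is, the barrier at B3LYP/def2-SVP misses that at B3LYP-D3(BJ)/def2-SVP by 1.5 kcal/mol; this step is itself among the 386 steps counted.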